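I start with the drawing. The reactant is `C[C@@H:8]1[N:5]=[N:1][CH2:4][CH:9]=[C:3]1Oc1ccccc1`. It is a six-membered ring. C8 carries a methyl group and one hydrogen, and it is bonded to N5 and C3. C3 carries the phenoxy group and has a double bond to C9. C4 is a methylene group between C9 and N1. N1 and N5 are joined by a double bond.

What must change? C8-N5 breaks. C4-N1 breaks. N1 and N5 depart as dinitrogen. C8-C3 rises to a double bond. C9-C4 rises to a double bond. C3-C9 drops to a single bond.

The same bonds change on both paths. The paths go by the name of the alkene they give. The E-alkene path is `C[C@@H:8]1[N:5]=[N:1][CH2:4][CH:9]=[C:3]1Oc1ccccc1>>C/[CH:8]=[C:3](/Oc1ccccc1)[CH:9]=[CH2:4].[N:5]#[N:1]`, and it ends at `C=C/C(=C\C)Oc1ccccc1`. The Z-alkene path is `C[C@@H:8]1[N:5]=[N:1][CH2:4][CH:9]=[C:3]1Oc1ccccc1>>C/[CH:8]=[C:3](\Oc1ccccc1)[CH:9]=[CH2:4].[N:5]#[N:1]`, and it ends at `C=C/C(=C/C)Oc1ccccc1`.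

What would one expect from the structures alone? The forecaster pictured a boat-like ring at the transition state. The forecaster reasoned that a pseudo-equatorial methyl on C8 would swing outward, and mistakenly took this to give the E-alkene, though an outward methyl ends cis to the higher-priority phenoxy group and so gives the Z-alkene. In the same mistaken picture, a pseudo-axial methyl would point inward toward C4 and the departing dinitrogen and give the Z-alkene, though an inward methyl in fact gives the E-alkene. A cis placing of methyl and vinyl should force the diene out of its flat conjugated form. With the two alkenes swapped, the forecaster argued that the contact of methyl with phenoxy, wrongly placed on the E-alkene path, would matter less than the contact of methyl with the vinyl end, wrongly placed on the Z-alkene path. The forecaster expected that the E-alkene path would have the lower barrier. The forecaster thought that the gap would be the size of an axial over equatorial preference plus a penalty for the inward methyl.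

A convention comes now: energies are given in electronic energy at ωB97M-V/def2-TZVP//B3LYP-D3(BJ)/def2-SVP in the gas phase, unless something else is named, and a barrier is counted from the reactant at its lowest located minimum.

The blind forecast that the E-alkene path would have the lower barrier does not hold: the barrier in electronic energy above the reactant at its lowest located minimum at ωB97M-V/def2-TZVP//B3LYP-D3(BJ)/def2-SVP in the gas phase on the E-alkene path, 16.3 kcal/mol, is higher than that on the Z-alkene path, 12.0 kcal/mol.

As for the size of the gap, the blind forecast of 2.5 kcal/mol for the gap by which the E-alkene path would lie below the other, both barriers taken in electronic energy above the reactant at its lowest located minimum at ωB97M-V/def2-TZVP//B3LYP-D3(BJ)/def2-SVP in the gas phase, came out 6.8 kcal/mol too large.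

Now I walk each path to its transition state. One more convention: bond orders are Wiberg bond orders in the IAO basis, at B3LYP-D3(BJ)/def2-SVP.

I take the E-alkene path and look at its two breaking bonds. The optimised structure has lengths of 1.88 Å for C8-N5 and 1.84 Å for C4-N1 at the E-alkene transition state. C8-N5 and C4-N1 are about equally far along at the E-alkene transition state. C4-N1 has covered 40% of the way to its product bond order at the E-alkene transition state.

I move to the Z-alkene path. Its optimised structure shows lengths of 1.87 Å for C8-N5 and 1.78 Å for C4-N1 at the Z-alkene transition state. C4-N1 has covered 34% of the way to its product bond order.

I set the paths side by side. In the calculation, the Z-alkene path is favoured over the E-alkene path, of the paths computed. In numbers, the barrier in electronic energy above the reactant at its lowest located minimum at ωB97M-V/def2-TZVP//B3LYP-D3(BJ)/def2-SVP in the gas phase of the Z-alkene path lies 4.3 kcal/mol below that of the E-alkene path.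

I look at the products too. The reaction energy in electronic energy between the separate, relaxed molecules of the two sides at ωB97M-V/def2-TZVP//B3LYP-D3(BJ)/def2-SVP in the gas phase on the Z-alkene path, -37.8 kcal/mol, is lower than that on the E-alkene path, -35.9 kcal/mol.

Back to the saddle points. I begin with what they share: the two paths are about the same in the C8-N5 distance and the share of its change in bond order that C8-N5 has made, all at the transition state.

I turn to the other breaking bond. C4-N1 at the Z-alkene transition state, 1.78 Å, is shorter than that bond at the E-alkene transition state, 1.84 Å. As for progress, the share of its change in bond order that C4-N1 has made at the E-alkene transition state, 40%, is larger than that at the Z-alkene transition state, 34%.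

Does the C4-N1 distance go along with the barrier here?

In this pair the lower barrier in electronic energy above the reactant at its lowest located minimum at ωB97M-V/def2-TZVP//B3LYP-D3(BJ)/def2-SVP in the gas phase goes with the shorter C4-N1 distance at the transition state.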